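`C[C:9]#[N+:5][S-:2].FC(F)(F)[N:4]=[CH2:8]`

Which bonds change in the step drawn here, and how is its reaction energy corrected between two kinds of energy? A methyl group sits on C9 of the first reactant, and S2 is the other end of that molecule; in the second reactant a trifluoromethyl group sits on N4, next to the methylene end C8. The reaction as drawn is `C[C:9]#[N+:5][S-:2].FC(F)(F)[N:4]=[CH2:8]>>C[C:9]1=[N:5][S:2][CH2:8][N:4]1C(F)(F)F`. As drawn, from left to right, this step is a 1,3-dipolar cycloaddition of a nitrile sulfide to an imine.

The reactant side holds two molecules. In `C[C:9]#[N+:5][S-:2]`, C9 is triply bonded to N5, N5 carries a formal positive charge, and S2 carries a formal negative charge. In `[CH2:8]=[N:4]C(F)(F)F`, N4 is doubly bonded to C8. The product side holds one molecule, `C[C:9]1=[N:5][S:2][CH2:8][N:4]1C(F)(F)F`, with a five-membered ring and no formal charges. Two bonds are new in the product, and each joins an end of one reactant to an end of the other. C9-N4 links the methyl-bearing carbon to the nitrogen that carries the trifluoromethyl group. S2-C8 links the sulfur to the methylene carbon. No bond is gone entirely. N4-C8 drops to a single bond. C9-N5, drawn triple on the reactant side, is drawn double on the product side.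

Throughout this class two molecules become one; the level is B3LYP-D3(BJ)/def2-SVP in the gas phase, for geometries and harmonic frequencies too; for both reaction energies the reactant side's energy is taken off the product side's: a difference between the separate, relaxed molecules of the two sides. In electronic energy the reaction energy is -42.5 kcal/mol, with zero-point energy -38.7 kcal/mol: this step's correction comes to +3.8 kcal/mol. Zero-point energy is what vibrations hold even at absolute zero; where two molecules join, part of their translation and rotation turns into new vibrations, which add to the product side's zero-point energy. Over 22,029 computed steps of every class in which two molecules become one (up to 28 non-hydrogen atoms), the corrections have their median at +4.5 kcal/mol; +3.4 kcal/mol to +5.6 kcal/mol holds four in five; without a class to go by, the estimate is the electronic reaction energy plus 4.5 kcal/mol, give or take 1.1 kcal/mol. That margin comes from the classes counted, most of them cycloadditions, and holds less often outside them. Among 69 counted steps of this class the median correction is +3.9 kcal/mol; +3.4 kcal/mol to +4.7 kcal/mol holds four in five; this step's own correction lies inside that range. The class's rule gives a further step's reaction energy with zero-point energy as its electronic reaction energy plus 3.9 kcal/mol, give or take 0.8 kcal/mol (how far that range reaches from its median); the margins told here describe the correction's spread, not the reaction energy's accuracy. For this step the count of molecules alone leads to -38.0 kcal/mol, the calculation to -38.7 kcal/mol: a gap of 0.7 kcal/mol, inside the count's margin of 1.1 kcal/mol. With the class known, -42.5 kcal/mol plus 3.9 kcal/mol comes to -38.6 kcal/mol, which leaves 0.1 kcal/mol to the computed -38.7 kcal/mol, inside the class's margin of 0.8 kcal/mol; on this step the class's rule is the closer of the two.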